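As drawn, the step is `CO[C@@](c1ncccc1OC(=O)c1ccco1)([O-:1])[NH+:7]1CCCC1.c1cc[nH:10][c:8](=[O:2])c1>>CO[C@@](c1ncccc1OC(=O)c1ccco1)([OH:1])[N:7]1CCCC1.c1cc[n:10][c:8]([OH:2])c1`. In the substrate, O1 carries a formal negative charge and N7 a formal positive charge, and N7 also bears H7. Both atoms sit on one tetrahedral carbon, which further holds a methoxy group and a pyridine ring; next to that carbon, the pyridine ring carries the oxygen of a furan ester group. N7 belongs to a saturated ring. In the pyridone, N10 bears H10 and is bonded to C8, which carries the carbonyl oxygen O2. Each reactant therefore holds a hydrogen that the other partner receives: H10 sits on N10 in the pyridone and on O1 in the products, and H7 sits on N7 in the substrate and on O2 in the products. Two bonds form, O1-H10 and H7-O2, and two break, N7-H7 and N10-H10. As drawn, the step is a proton relay through 2-pyridone which converts a zwitterionic tetrahedral adduct into the neutral form.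

Throughout, the bond orders are of Wiberg's kind, from GFN2-xTB. What does the saddle point look like for each hydrogen? Which new bond has come further, and which old bond has given way further? Of the two new bonds, O1-H10 at the saddle point, 1.12 Å, is shorter than H7-O2, 1.46 Å. Of the two that break, N10-H10 at the saddle point, 1.39 Å, is longer than N7-H7, 1.11 Å. The breaking bonds have their reference in N7-H7 measuring 1.04 Å at the reactant end and N10-H10 measuring 1.05 Å at the path's start. The new bonds have theirs in O1-H10 measuring 0.99 Å at the path's product end and H7-O2 measuring 1.01 Å at the path's product end. The bond orders add a second measure: the new bonds show an O1-H10 bond order of 0.55 at the transition state and an H7-O2 bond order of 0.22, and the breaking bonds show an N7-H7 bond order of 0.67 and an N10-H10 bond order of 0.31. What of the carbonyl bond of the pyridone? The same structure has an O2-C8 bond order of 1.39.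

How high is the step, and where does it finish? For the energies, gas-phase electronic energy is meant, counted from the reactant-side minimum, unless noted; in that minimum the molecules form one complex. The source of geometries and energies is a neural network potential, OrbMol v2. The computation finds a barrier of 5.2 kcal/mol. The step closes with a -0.5 kcal/mol reaction energy, from start to end of the path, with the products together as one complex. One starting conformer underlies the barrier. The potential approximates ωB97M-V in def2-TZVPD. To agree with DFT on steps of this kind, the energy of the saddle point was lowered by three tenths of a kcal/mol.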